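The bonds to be made and broken are named by the atom labels of the reaction `N#CC[N:4]=[N+:9]=[N-:5].C[C:7](C#N)=[CH2:2]>>C[C@:7]1(C#N)[N:4](CC#N)[N:9]=[N:5][CH2:2]1`. Two new bonds are needed: N4-C7 forms and N5-C2 forms. Nothing has to be broken outright: N4-N9 drops to a single bond and C7-C2 drops to a single bond, so each of these atom pairs stays joined. N9 and N5 are joined by a double bond on both sides of the arrow as drawn. The azide `N#CC[N:4]=[N+:9]=[N-:5]` offers a chain of three nitrogens, N4, N9 and N5, with a positive formal charge on the middle atom N9 and a negative one on the terminal atom N5. N4 is the nitrogen that carries the cyanomethyl group, whose own cyano group takes no part in the bond changes. The alkene `[CH2:2]=[C:7](C)C#N` has its double bond between C7 and C2. C7 carries a methyl group and a cyano group, and C2 is a methylene end with two hydrogens. The labels therefore fix the orientation of the addition: the substituted nitrogen N4 meets the substituted carbon C7, and the terminal nitrogen N5 meets the methylene end C2. The product `C[C@@:7]1(C#N)[CH2:2][N:5]=[N:9][N:4]1CC#N` is a five-membered ring of C7, N4, N9, N5 and C2, with three nitrogens in a row and two carbons. Its formal charges are gone: N4 now has three single bonds, to N9, to C7 and to the cyanomethyl carbon, and the double bond of the ring lies between N9 and N5. C7 has become a ring carbon with four different neighbours, namely the methyl group, the cyano group, N4 and C2, and it is a stereocentre in the product as drawn. Between the two partners and this ring lies one saddle point, at which the reacting atoms form a ring of five atoms. How high is it? No structure was relaxed in a solvent: each number there rests on single points at the gas-phase geometries and is set against the gas phase; energies are electronic, at B3LYP-D3(BJ)/def2-SVP, the barrier counted from the complex of the two partners; 0.5 kcal/mol or less counts as about the same. The calculation finds a barrier of 22.9 kcal/mol in the gas phase. Acetonitrile lowers the barrier by 2.7 kcal/mol in the conductor-like model and lowers it by 3.5 kcal/mol in SMD. Toluene lowers the barrier by 1.4 kcal/mol in the conductor-like model and lowers it by 1.8 kcal/mol in SMD. Of the two solvents in the conductor-like model, acetonitrile gives the lower barrier, by 1.3 kcal/mol. By charge is meant the IAO charge. The labelled atoms are N4, N9 and N5 of the azide chain and C7 and C2 of the alkene, and at them N4-C7 forms, N5-C2 forms, N4-N9 drops to a single bond and C7-C2 drops to a single bond. At the transition state the labelled atoms bear 0.25 e less charge, signs aside, than at the reactant end of the path. In every 100 steps computed alike whose labelled atoms bear over 0.10 e less charge, signs aside, at the transition state, acetonitrile in the conductor-like model lowers the barrier in 31, raises it in 32 and leaves it about the same in 37: this step belongs to the 31 with the lower barrier; in SMD acetonitrile lowers this step's barrier.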